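`C[C:8](C)([S@@+:7](c1ccccc1F)[CH2-:1])[CH3:2]`

Look at the sulfur. S7 carries a formal positive charge and three groups: the methylene carbon C1, which carries the formal negative charge; a benzene ring with a fluorine on the ring carbon next to the one bonded to sulfur; and a tert-butyl group, attached through its quaternary carbon C8. What does C8 hold besides S7? It holds two methyl groups and a third methyl carbon, C2, which bears H2. Here is the reaction as drawn: `C[C:8](C)([S@@+:7](c1ccccc1F)[CH2-:1])[CH3:2]>>Fc1ccccc1[S:7][CH3:1].C[C:8](C)=[CH2:2]`.

The step drawn here, read from left to right, is an alpha',beta elimination of a free sulfonium ylide over five centres, the ylide carbon taking the beta hydrogen, giving an alkene and a sulfide.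

Which bonds change? H2 passes from C2 to C1: H2-C2 breaks and H2-C1 forms. C8-S7 breaks in the same step. What is new in the products? C1 is now a methyl carbon on a neutral sulfur in the sulfide `CSc1ccccc1F`. C2-C8 rises to a double bond in the alkene `[CH2:2]=[C:8](C)C`, where C2 bears two hydrogens and C8 bears the two methyl groups.

Barriers from the reactant at its lowest located minimum, in electronic energy, in the gas phase, on geometries optimised at B3LYP-D3(BJ)/def2-SVP.

This step's barrier is 9.2 kcal/mol at B3LYP-D3(BJ)/def2-SVP and 20.1 kcal/mol at ωB97M-V/def2-TZVP: it moves by +10.9 kcal/mol. The moves of 62 steps computed alike in its class have the median +9.0 kcal/mol; the middle eight tenths reach from +7.3 kcal/mol to +10.2 kcal/mol: this step lies over the upper end of that span. The barrier at ωB97M-V/def2-TZVP of a next step computed alike is estimated by its barrier at B3LYP-D3(BJ)/def2-SVP with the class's median added, give or take 1.7 kcal/mol: among the steps counted the allowance covered eight of ten or more. Left as they are, this step's two barriers are 10.9 kcal/mol apart; counting the median in, the sum is 18.2 kcal/mol, the distance 1.9 kcal/mol: outside the allowance. This step is itself among the 62 steps counted.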